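The ring of reacting atoms at the saddle point has five atoms, and the labels in the reaction as drawn name them: `C[C:3](C)=[S+:7][O-:8].COC(=O)[C:2](SC)=[CH2:4]>>COC(=O)[C@:2]1(SC)[C:3](C)(C)[S:7][O:8][CH2:4]1`.

Which atoms does each partner bring to that ring? The sulfine `C[C:3](C)=[S+:7][O-:8]` brings three: C3, S7 and O8. The acrylate `[CH2:4]=[C:2](SC)C(=O)OC` brings two: C2 and C4.

How are the three atoms of the sulfine drawn? They form a chain. C3 bears two methyl groups and is double-bonded to S7. S7 has a formal positive charge, and O8, attached to S7, has a formal negative charge. The ends of this chain are C3 and O8.

How are the two atoms of the acrylate drawn? C2 bears the ester group and the methylthio group. C4 is the methylene end, and it is double-bonded to C2. The two ends of this unit are therefore C2 and C4.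

Which bonds close the ring? Each end of the chain meets one end of the alkene. C3-C2 forms, joining carbon to carbon. O8-C4 forms, joining the oxygen to the methylene end. Both new bonds belong to the same step.

What becomes of the two double bonds? C3-S7 drops to a single bond, and C2-C4 drops to a single bond.

What does the product look like? The structure `COC(=O)[C@@:2]1(SC)[CH2:4][O:8][S:7][C:3]1(C)C` has no formal charges, and its ring of five atoms runs from C2 to C3, S7, O8 and C4, then back to C2. C2 keeps the ester group and the methylthio group, and C3 keeps its two methyl groups.

What shape does the saddle point have? It is endo, with the ester carbonyl group s-trans to the reacting C2-C4 double bond.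

How high is the barrier of this step?

Each number in a solvent rests on single points at the gas-phase geometries, in electronic energy at B3LYP-D3(BJ)/def2-SVP, and is set against the gas phase; the barrier is counted from the complex of the two partners; up to 0.5 kcal/mol counts as about the same.

The calculation finds a barrier of 17.5 kcal/mol in the gas phase.

In acetonitrile the conductor-like model raises the barrier by 1.1 kcal/mol and SMD raises it by 0.6 kcal/mol.

In toluene the conductor-like model raises the barrier by 0.6 kcal/mol and SMD raises it by 0.3 kcal/mol: the second counts as about the same as in the gas phase.

In the conductor-like model the barrier comes out about the same in acetonitrile and in toluene: 0.5 kcal/mol apart.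

The charges are IAO charges.

The labelled atoms are C3, S7 and O8 of the sulfine and C2 and C4 of the acrylate, and at them C3-C2 and O8-C4 form and C3-S7 and C2-C4 drop to single bonds.

Signs aside, the labelled atoms bear 0.52 e less charge at the transition state than at the reactant end of the path.

Of every 100 steps computed alike whose labelled atoms bear over 0.10 e less charge, signs aside, at the transition state, acetonitrile in the conductor-like model lowers the barrier in 30, leaves it about the same in 35 and raises it in 35: this step is one of the 35 with the higher barrier; in SMD acetonitrile raises this step's barrier. A basis as small as def2-SVP describes oxidised sulfur poorly. With the geometries unchanged, a better level, ωB97M-V/def2-TZVP, gives this step a gas-phase barrier of 27.4 kcal/mol.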